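Where between reactant and product does the transition state of this step lie, and how high is the barrier that leads to it? The step is `FC(F)(F)/[CH:6]=[CH:9]/[CH+]/[CH:3]=[CH:8]/F>>FC(F)(F)[C@@H:6]1[C@@H:8](F)[CH+:3]C=[CH:9]1`.

The step drawn here, read from left to right, is a 4 pi electrocyclic ring closure of a pentadienyl cation.

The answer starts from the drawing. The open chain is a five-carbon cation. C6 carries the trifluoromethyl group and is double-bonded to C9, and C8 carries the fluorine and is double-bonded to C3. C9 and C3 are both attached to the central cationic carbon. In the product C8 and C6 are joined, so a five-membered ring closes. One bond forms, C8-C6, and none breaks. C8-C3 drops to a single bond, and so does C9-C6. The formal positive charge of the product stands on C3, and a double bond now links C9 to the former central carbon. Both atoms of the new bond therefore bear a substituent. That leaves three questions: how close are the two ends at the saddle point, what remains of the two double bonds there, and what happens to the charge on each end?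

Bond orders are Wiberg bond orders in the IAO basis and charges are IAO charges, at B3LYP-D3(BJ)/def2-SVP.

The optimised saddle point has a C8-C6 distance of 2.14 Å at the transition state, and the closed ring has a C8-C6 distance of 1.56 Å at the product end of the path. What is left of the double bonds at the saddle point? The calculation finds a C8-C6 bond order of 0.39 at the transition state, a C8-C3 bond order of 1.27 and a C9-C6 bond order of 1.43. C8-C6 stands at 37% of its change in bond order. Along the path the bonds change in one stage.

And the two ends of the new bond? On the fluorine-bearing end the computed values are a charge of 0.34 e on C8 at the reactant end of the path and a charge of 0.28 e on C8 at the transition state. On the other end they are a charge of -0.06 e on C6 at the reactant end of the path and a charge of -0.12 e on C6 at the transition state.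

That settles the position on the path: this is an early transition state.

How high is the climb to this point? What follows is free energy (low modes after Grimme, 1 atm) at ωB97M-V/def2-TZVP on geometries from B3LYP-D3(BJ)/def2-SVP in the gas phase wherever nothing else is named, with each barrier counted from the reactant at its lowest located minimum. The calculation gives a barrier of 13.1 kcal/mol in free energy (low modes after Grimme, 1 atm) above the reactant at its lowest located minimum at ωB97M-V/def2-TZVP//B3LYP-D3(BJ)/def2-SVP in the gas phase.

Where does the step end? The ring closure comes out with a reaction energy in free energy (low modes after Grimme, 1 atm) between the separate, relaxed molecules of the two sides at ωB97M-V/def2-TZVP//B3LYP-D3(BJ)/def2-SVP in the gas phase that comes to -3.8 kcal/mol.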